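`CO/[CH:3]=[CH:2]/CCC/[CH:4]=[CH:8]/[C:9](C(F)(F)F)=[CH2:6]`

Which bonds among C2, C3, C4, C6, C8 and C9 have to be made, and which broken, in `CO/[CH:3]=[CH:2]/CCC/[CH:4]=[CH:8]/[C:9](C(F)(F)F)=[CH2:6]>>CO[C@H:3]1[CH2:6][C:9](C(F)(F)F)=[CH:8][C@@H:4]2CCC[C@@H:2]21`? The step drawn here, read from left to right, is an intramolecular Diels-Alder reaction.

C6-C3 and C4-C2 are the two bonds to be made. Nothing on the drawn skeleton breaks outright. C3-C2, C6-C9 and C8-C4, each drawn double in the reactant, drop to single bonds. C9-C8, drawn single in the reactant, rises to a double bond.

What does the reactant carry at these atoms? It is one open chain that holds both reacting parts. At one end stands the C3-C2 double bond, drawn trans. C3 bears the methoxy group and one hydrogen, and C2 bears one hydrogen and the tether of three methylene carbons that runs to C4. At the other end stands the diene, with C4, C8, C9 and C6 in a row. Its C8-C4 double bond is also drawn trans, and C4 and C8 each bear one hydrogen. C9 bears the trifluoromethyl group, and C6 is a methylene end.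

Which end of the diene joins which carbon of the C3-C2 double bond? The methylene end C6 joins C3, the carbon with the methoxy group, and C4 joins C2, the carbon with the tether.

What is new in the product? A six-membered ring of C2, C3, C6, C9, C8 and C4 has closed. The tether and the C4-C2 bond close a five-membered ring fused to it at that bond. The trifluoromethyl group now stands on a ring double bond, and C2, C3 and C4 are drawn with defined configuration.

Gas phase, electronic energies, barriers from the reactant at its lowest located minimum; the geometries come from B3LYP-D3(BJ)/def2-SVP. 31.6 kcal/mol at B3LYP/def2-SVP, 23.8 kcal/mol at B3LYP-D3(BJ)/def2-SVP: this step's barrier moves by -7.8 kcal/mol between the two. Among the 329 steps of its class computed alike the median move is -7.3 kcal/mol; between -9.0 kcal/mol and -4.6 kcal/mol lie eight of ten: this step lies inside that span. A next step of this class computed alike: its barrier at B3LYP/def2-SVP plus the class's median, give or take 2.7 kcal/mol, is what to expect at B3LYP-D3(BJ)/def2-SVP: it held in eight of ten or more of these steps. This step's own sum, 24.3 kcal/mol, misses its barrier at B3LYP-D3(BJ)/def2-SVP by 0.5 kcal/mol: within the allowance.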